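Let us put the two reactants on the board side by side: `CO/[CH:9]=[CH:3]\[O:4][CH2:7]/[CH:5]=[CH:8]/C` and `CC/[CH:9]=[CH:3]\[O:4][CH2:7]/[CH:5]=[CH:8]/C`. In both, the oxygen O4 joins a vinyl unit, C9 and C3, to an allyl unit, C7, C5 and C8, and C8 carries a methyl group. We can see what must happen: C9-C8 forms and O4-C7 breaks, with the reacting atoms in a chair-shaped ring of six. Around that ring, C3-O4 and C7-C5 rise to double bonds, while C9-C3 and C5-C8 drop to single bonds, and we arrive at an aldehyde. The one thing we change stands directly on C9, an atom that gains a bond: a methoxy group in one member, an ethyl group in the other.

What might that change do? The forecaster reasoned that a methoxy group on C9 would put two oxygens in competition for one pi bond, and that this would raise the reactant. The forecaster pictured negative character developing at C9 at the transition state. It reasoned that the methoxy oxygen would steady that character through the sigma framework. The methoxy group should also take up less room than ethyl at the forming end of the chair. The forecaster concluded that the methoxy member would have the lower barrier, and that the gap would be a clear one.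

What follows is electronic energy at ωB97M-V/def2-TZVP on geometries from B3LYP-D3(BJ)/def2-SVP in the gas phase wherever nothing else is named, with each barrier counted from the reactant at its lowest located minimum. The blind forecast that the methoxy member would have the lower barrier holds: the barrier in electronic energy above the reactant at its lowest located minimum at ωB97M-V/def2-TZVP//B3LYP-D3(BJ)/def2-SVP in the gas phase for the ethyl member, 31.4 kcal/mol, is higher than that for the methoxy member, 29.5 kcal/mol. As for the size of the gap, the blind forecast of 1.5 kcal/mol for the gap by which the methoxy member would lie below the other, both barriers taken in electronic energy above the reactant at its lowest located minimum at ωB97M-V/def2-TZVP//B3LYP-D3(BJ)/def2-SVP in the gas phase, came out 0.4 kcal/mol too small, which counts as a hit. Side by side on our board, the barrier in electronic energy above the reactant at its lowest located minimum at ωB97M-V/def2-TZVP//B3LYP-D3(BJ)/def2-SVP in the gas phase of the ethyl member lies 1.9 kcal/mol above that of the methoxy member.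

Now we look at each transition state. The varied group stands on C9. The bond to ask about now is C9-C8, the new bond. C9-C8 at the transition state of the ethyl member, 2.42 Å, is shorter than that bond at the transition state of the methoxy member, 2.46 Å. Across the ring we have O4-C7, the bond that breaks. O4-C7 at the transition state of the methoxy member, 2.04 Å, is longer than that bond at the transition state of the ethyl member, 1.99 Å.

How far has each bond come? The bond orders are of Wiberg's kind, in the IAO basis, at B3LYP-D3(BJ)/def2-SVP. The two members are about the same in the share of its change in bond order that C9-C8 has made and the share of its change in bond order that O4-C7 has made, all at the transition state. At the transition state of the methoxy member, O4-C7 is further along than C9-C8, and at the transition state of the ethyl member, O4-C7 is further along than C9-C8. The transition state is central in both members.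

Next we go to the far end of the step, the aldehyde. The reaction energy in electronic energy between the separate, relaxed molecules of the two sides at ωB97M-V/def2-TZVP//B3LYP-D3(BJ)/def2-SVP in the gas phase for the ethyl member, -15.7 kcal/mol, is higher than that for the methoxy member, -18.7 kcal/mol.

We close with the barriers on the method that gave us the geometries. The barrier in electronic energy above the reactant at its lowest located minimum at B3LYP-D3(BJ)/def2-SVP in the gas phase for the ethyl member, 25.7 kcal/mol, is higher than that for the methoxy member, 22.3 kcal/mol.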